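Which bonds have to be made and broken between the labelled atoms of `C[C:5]1=[C:3](c2cccnc2)[O:9][C:1](=[O:4])[C:6]1=[O:10]>>C[C:5]([C:3](c1cccnc1)=[O:9])=[C:6]=[O:10].[C-:1]#[O+:4]`?

The step drawn here, read from left to right, is a loss of carbon monoxide from a furan-2,3-dione to an alpha-oxoketene.

Two bonds break, O9-C1 and C1-C6, and no bond forms between atoms that are apart in the reactant. One molecule gives two.

What do these two bonds belong to? The reactant holds a five-membered ring of O9, C1, C6, C5 and C3. O9 is the ring oxygen and joins C3 to C1. C1 and C6 are neighbours, and each is a ring carbonyl carbon: C1 carries O4 and C6 carries O10. C5 and C3 are joined by the ring's double bond.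

What sits at the reacting atoms beyond these ring bonds? C5 bears a methyl group. C3 bears a pyridine ring, joined through the ring carbon meta to its nitrogen. No bond of the methyl group or of the pyridine ring changes as drawn.

What becomes of C1? Both of its ring bonds break, so C1 leaves with O4 as its sole partner, and the C1-O4 bond rises to a triple bond. This fragment is carbon monoxide, `[C-]#[O+]`.

What remains of the ring? An open chain, `C[C:5](=[C:6]=[O:10])[C:3](=[O:9])c1cccnc1`, with O9 at one end and O10 at the other. O9-C3 rises to a double bond, which makes C3 a ketone carbon bearing the pyridine ring. C5-C3 drops to a single bond. C6-C5 rises to a double bond, and C5 still bears the methyl group. C6 now bears C5 and O10 alone, the ketene carbon of the chain.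

Counted from the reactant at its lowest located minimum; in this class one molecule passes through the saddle point; all at B3LYP-D3(BJ)/def2-SVP in the gas phase, the geometries and harmonic frequencies too. Zero-point energy is what a molecule's vibrations keep at absolute zero; a barrier takes in its change from starting point to saddle point. In electronic energy 35.1 kcal/mol, with zero-point energy 32.2 kcal/mol: this reaction's correction comes to -2.9 kcal/mol. In the 313 reactions counted for this class the median correction is -2.8 kcal/mol, four in five from -3.0 kcal/mol to -2.5 kcal/mol. Among these reactions a correction of -2.8 kcal/mol brought the electronic barrier to the one with zero-point energy, within a margin of 0.3 kcal/mol, in at least four cases in five. Here: 35.1 kcal/mol less 2.8 kcal/mol leaves 32.3 kcal/mol, against 32.2 kcal/mol computed: 0.1 kcal/mol apart, inside the margin.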